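`C[C:3](=O)[N:7](C)/[C:5](C)=[N:4]/c1cccc(F)c1`

In the reactant, N7 carries an acetyl group and a methyl group, and it is bonded to C5. C5 bears a methyl group and is double-bonded to N4, which holds a phenyl ring with a fluorine in the meta position. The step as drawn is `C[C:3](=O)[N:7](C)/[C:5](C)=[N:4]/c1cccc(F)c1>>C[C:3](=O)[N:4](c1cccc(F)c1)/[C:5](C)=[N:7]/C`. As drawn, from left to right, this step is a 1,3-shift of an acyl group between the two nitrogens of an amidine. C3-N4 forms and C3-N7 breaks, while N7-C5 rises to a double bond and C5-N4 drops to a single bond.

From these structures, one would expect a compact cyclic saddle point with C3 bonded partly to both nitrogens. The forecaster reasoned that this compact ring should cost energy by bending the amidine. It expected C3 to accept readily and N4 to attack readily, since the amidine would already hold N4 in place. The forecaster reasoned that the aryl ring should conjugate with the carbon-nitrogen double bond in the reactant. It expected that ring to twist out of conjugation in the product, on a nitrogen that would share its lone pair among the carbonyl, C5 and the ring. The forecaster concluded that the product should be less stable than the reactant, so the step should be uphill.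

The level is ωB97M-V/def2-TZVP//B3LYP-D3(BJ)/def2-SVP in the gas phase and the energies are given in electronic energy, unless something else is named; a barrier is counted from the reactant at its lowest located minimum. The calculation finds a 31.6 kcal/mol barrier in electronic energy above the reactant at its lowest located minimum at ωB97M-V/def2-TZVP//B3LYP-D3(BJ)/def2-SVP in the gas phase. The blind forecast of 28.0 kcal/mol for the barrier in electronic energy above the reactant at its lowest located minimum at ωB97M-V/def2-TZVP//B3LYP-D3(BJ)/def2-SVP in the gas phase came out 3.6 kcal/mol too low.

A barrier also depends on where its count begins. A second starting point enters with a 30.7 kcal/mol barrier in electronic energy above the minimum at the reactant end of the path at ωB97M-V/def2-TZVP//B3LYP-D3(BJ)/def2-SVP in the gas phase.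

The same geometries can then be taken to other levels. With the saddle point and the minima on both sides kept as optimised at B3LYP-D3(BJ)/def2-SVP, the barrier in electronic energy above the reactant at its lowest located minimum in the gas phase comes to 30.2 kcal/mol at B3LYP-D3(BJ)/def2-SVP, 30.9 kcal/mol at B3LYP/6-31G(d), 32.8 kcal/mol at M06-2X/6-311+G(d,p), 30.4 kcal/mol at ωB97X-D/def2-SVP and 31.6 kcal/mol at ωB97M-V/def2-TZVP. Each of these can be set against the level of the geometries themselves. Set against B3LYP-D3(BJ)/def2-SVP, B3LYP/6-31G(d)//B3LYP-D3(BJ)/def2-SVP moves the barrier, counted from the reactant at its lowest located minimum, by 0.7 kcal/mol, which counts as about the same, both in electronic energy in the gas phase. Next, set against B3LYP-D3(BJ)/def2-SVP, ωB97X-D/def2-SVP//B3LYP-D3(BJ)/def2-SVP moves the barrier, counted from the reactant at its lowest located minimum, by 0.2 kcal/mol, which counts as about the same, both in electronic energy in the gas phase. Then, set against B3LYP-D3(BJ)/def2-SVP, M06-2X/6-311+G(d,p)//B3LYP-D3(BJ)/def2-SVP raises the barrier, counted from the reactant at its lowest located minimum, by 2.6 kcal/mol, both in electronic energy in the gas phase.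

The continuum media come last, two models for each of two solvents. Going from the gas phase to a conductor-like polarizable continuum model of toluene at B3LYP-D3(BJ)/def2-SVP, in electronic energy, lowers the barrier, counted from the reactant at its lowest located minimum, by 1.6 kcal/mol. Next, going from the gas phase to the SMD (solvation model based on density) continuum model of toluene at B3LYP-D3(BJ)/def2-SVP, in electronic energy, lowers the barrier, counted from the reactant at its lowest located minimum, by 1.6 kcal/mol. For the second solvent, going from the gas phase to a conductor-like polarizable continuum model of acetonitrile at B3LYP-D3(BJ)/def2-SVP, in electronic energy, lowers the barrier, counted from the reactant at its lowest located minimum, by 3.0 kcal/mol. Then, going from the gas phase to the SMD (solvation model based on density) continuum model of acetonitrile at B3LYP-D3(BJ)/def2-SVP, in electronic energy, lowers the barrier, counted from the reactant at its lowest located minimum, by 2.8 kcal/mol.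

What remains is where the step ends. The two sides show a reaction energy of 5.5 kcal/mol in electronic energy between the separate, relaxed molecules of the two sides at ωB97M-V/def2-TZVP//B3LYP-D3(BJ)/def2-SVP in the gas phase. On this quantity, the blind forecast of 3.0 kcal/mol for the reaction energy in electronic energy between the separate, relaxed molecules of the two sides at ωB97M-V/def2-TZVP//B3LYP-D3(BJ)/def2-SVP in the gas phase came out 2.5 kcal/mol too low. The path shows a reaction energy of 4.6 kcal/mol in electronic energy between the minima at the two ends of the path at ωB97M-V/def2-TZVP//B3LYP-D3(BJ)/def2-SVP in the gas phase. The geometry's own level shows a reaction energy of 5.4 kcal/mol in electronic energy between the minima at the two ends of the path at B3LYP-D3(BJ)/def2-SVP in the gas phase.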